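The oxazol-2-yl member: `c1ccc([C:8]#[N+:6][S-:2])cc1.c1coc([C:7]#[CH:1])n1>>c1ccc(-[c:8]2[n:6][s:2][cH:1][c:7]2-c2ncco2)cc1`. The methoxymethyl member: `c1ccc([C:8]#[N+:6][S-:2])cc1.COC[C:7]#[CH:1]>>COC[c:7]1[c:8](-c2ccccc2)[n:6][s:2][cH:1]1`. The two reactions drawn here belong to one class: read from left to right, each is a 1,3-dipolar cycloaddition of a nitrile sulfide to an alkyne.

What stays the same in both reactions is the nitrile sulfide, `[S-:2][N+:6]#[C:8]c1ccccc1`: a phenyl ring sits on C8, C8 is triple-bonded to N6, and N6 carries S2. As drawn, N6 bears a formal positive charge and S2 a formal negative charge. The reacting end of the alkyne is also common to both reactions: C7 and C1 share a triple bond, and C1 is the terminal carbon, with one hydrogen. In each reaction two bonds form, C8-C7 and S2-C1, and no bond is drawn as breaking. C8-N6 and C7-C1, triple bonds in the reactants, stand as ring bonds in the product.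

The one group that is changed sits on C7, which is one end of the new bond C8-C7. In the oxazol-2-yl member, C7 bears an oxazole ring, attached through the ring carbon that lies between the ring oxygen and the ring nitrogen. In the methoxymethyl member, C7 bears a methylene carbon whose oxygen carries a methyl group.

Each product holds a five-membered isothiazole ring. Its ring atoms run N6, S2, C1, C7, C8 and back to N6, with the phenyl ring on C8, the changed group on C7 and the hydrogen on C1.

Two barriers that lie 1.0 kcal/mol or less apart count as too close to call; either member's barrier starts from the separated molecules; every barrier below is an electronic energy in the gas phase; one set of geometries, from B3LYP-D3(BJ)/def2-SVP, serves both levels. At B3LYP/def2-SVP the calculation gives 15.4 kcal/mol for the oxazol-2-yl member and 15.6 kcal/mol for the methoxymethyl member: 0.2 kcal/mol apart, and so too close to call. At B3LYP-D3(BJ)/def2-SVP the barrier is 4.5 kcal/mol for the oxazol-2-yl member and 7.1 kcal/mol for the methoxymethyl member; between the two lies a gap of 2.6 kcal/mol, the oxazol-2-yl member being the lower. Going from B3LYP/def2-SVP to B3LYP-D3(BJ)/def2-SVP, the barrier of the oxazol-2-yl member moves by -10.9 kcal/mol, that of the methoxymethyl member by -8.5 kcal/mol; the gap, the methoxymethyl member's barrier less the oxazol-2-yl member's, goes from +0.2 kcal/mol to +2.6 kcal/mol: a move of 2.4 kcal/mol. With 383 pairs of 291 reactions of this class counted, a gap moves by 0.3 kcal/mol in the median where a barrier moves by 7.9 kcal/mol (sizes alone), and by 1.2 kcal/mol or less in eight pairs of ten; where the gap is called at B3LYP/def2-SVP, in 148 pairs, the order holds at B3LYP-D3(BJ)/def2-SVP in 94, turns in 15 and is too close to call in 39; this pair is one of those counted. Where a further pair of the class comes in, the gap at B3LYP/def2-SVP carries over to B3LYP-D3(BJ)/def2-SVP as it is, within 1.2 kcal/mol in eight cases of ten; a single barrier is another matter: its median move, 7.9 kcal/mol, is at least twice the gap's, 0.3 kcal/mol; none of these numbers says how accurate either level is. This pair's gap moves by 2.4 kcal/mol, beyond the allowance of 1.2 kcal/mol; the order of the two is too close to call at B3LYP/def2-SVP and called at B3LYP-D3(BJ)/def2-SVP, with the oxazol-2-yl member the lower.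

How often such an estimate holds was counted on some computed cases of the class; for further cases it may hold less often.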